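`CC(C)(C)O/[C:4]([CH:7]=[CH2:3])=[CH:8]/[CH:5]=[CH:11]\[CH3:2]>>CC(C)(C)O[C:4](=[CH:7]/[CH3:3])/[CH:8]=[CH:5]\[CH:11]=[CH2:2]`

`FC(F)(F)c1cccc(/[C:4]([CH:7]=[CH2:3])=[CH:8]/[CH:5]=[CH:11]\[CH3:2])c1>>FC(F)(F)c1cccc([C:4](=[CH:7]/[CH3:3])/[CH:8]=[CH:5]\[CH:11]=[CH2:2])c1`

The two reactions drawn here belong to one class: read from left to right, each is a [1,7]-sigmatropic hydrogen shift.

One group tells the two structures apart: C4 carries a tert-butoxy group, bonded through its oxygen, in the tert-butoxy member, and a 3-(trifluoromethyl)phenyl group, bonded through a ring carbon, in the 3-(trifluoromethyl)phenyl member. The rest of the drawing is shared, so what comes next goes for both. Each reactant is an open-chain triene on seven carbons, running C3, C7, C4, C8, C5, C11, C2, with a methylene end at C3, a methyl end at C2, and double bonds at C7-C3, C8-C4 and C11-C5. H2 is one of the methyl hydrogens on C2. The bond H2-C3 forms and H2-C2 breaks, so H2 passes from one end of the chain to the other. Along the chain, C7-C3, C8-C4 and C11-C5 drop to single bonds, while C2-C11, C5-C8 and C4-C7 rise to double bonds.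

Now where the changed group sits. C4 holds neither of the bonds to H2. It lies inside the chain, bonded to C7, which is bonded to C3, the atom that takes H2; from C2, the atom that gives H2 up, C4 lies four bonds along. The group's own bond to C4 is untouched. Each product is an isomer of its reactant, with its group still on C4, a methyl end now at C3 and a methylene end at C2.

Both members' barriers are counted from the reactant at its lowest located minimum; all barriers here are electronic energies from one level, B3LYP-D3(BJ)/def2-SVP; a gap is called only where it is larger than 1.0 kcal/mol; no structure is optimised anew in the solvent model: the geometries are the gas-phase ones.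

The tert-butoxy member comes to a barrier of 22.9 kcal/mol in the gas phase, the 3-(trifluoromethyl)phenyl member to one of 21.8 kcal/mol, a gap of 1.1 kcal/mol with the 3-(trifluoromethyl)phenyl member as the lower.

In a conductor-like polarizable continuum model of acetonitrile the barrier is 23.4 kcal/mol for the tert-butoxy member and 22.2 kcal/mol for the 3-(trifluoromethyl)phenyl member: the two lie 1.2 kcal/mol apart, and the 3-(trifluoromethyl)phenyl member has the lower barrier.

Set against the gas phase, the conductor-like model of acetonitrile moves the tert-butoxy member's barrier by +0.5 kcal/mol and the 3-(trifluoromethyl)phenyl member's by +0.4 kcal/mol; the gap, the 3-(trifluoromethyl)phenyl member's barrier less the tert-butoxy member's, goes from -1.1 kcal/mol to -1.2 kcal/mol: a move of 0.1 kcal/mol.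

Over 164 counted pairs, made of 66 reactions of this class, a barrier's move has a median size of 0.5 kcal/mol, a gap's move one of 0.1 kcal/mol, and eight of ten gaps move by no more than 0.5 kcal/mol; 102 of the pairs have a gap that is called in the gas phase: in the conductor-like model of acetonitrile the order is kept in 95 of these, turned round in none and too close to call in 7; this pair is one of those counted.

Where a further pair of the class comes in, the gap in the gas phase stands for the gap in the conductor-like model of acetonitrile, give or take 0.5 kcal/mol in eight cases of ten; a single barrier is another matter: its median move, 0.5 kcal/mol, is at least twice the gap's, 0.1 kcal/mol; these numbers are on the change of medium alone, not on how true the continuum model is.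

Worked on this pair: a move of 0.1 kcal/mol, within the 0.5 kcal/mol that eight of ten keep; the order of the two holds, with the 3-(trifluoromethyl)phenyl member the lower in the gas phase as in the conductor-like model of acetonitrile.

How often such an estimate holds was counted on some computed cases of the class; for further cases it may hold less often.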